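`[CuH:4]<-1(<-[C]2N(C=CN2c2c(C)cc(C)cc2C)c2c(C)cc(C)cc2C)<-[CH:1](CNc2nc(N)c(C(Nc3onc(c3)C)=O)s2)=[CH2:3]1`

A: The organic partner is a terminal alkene, C1-C3, held side-on on Cu4. Its C1 carries a side chain ending in an aminothiazole, and that ring bears an amide to a methylisoxazole.

B: Let us see the whole step. `[CuH:4]<-1(<-[C]2N(C=CN2c2c(C)cc(C)cc2C)c2c(C)cc(C)cc2C)<-[CH:1](CNc2nc(N)c(C(Nc3onc(c3)C)=O)s2)=[CH2:3]1>>[Cu:4]([CH2:3][CH2:1]CNc1sc(C(=O)Nc2cc(no2)C)c(N)n1)<-[C]1N(C=CN1c1c(C)cc(cc1C)C)c1c(C)cc(cc1C)C`

A: Beside the alkene, the hydride H4 sits on Cu4. The ligands on Cu4 at the start include a dimesityl imidazolylidene carbene.

B: What happens to these partners?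

A: What happens here is the shift of a hydride from copper to the inner carbon of a bound alkene.

B: Which atoms move?

A: As drawn, C1-H4 forms, and Cu4-H4 and Cu4-C1 break. In the end drawing, Cu4 holds C3 as a primary alkyl, and the carbene stays on the metal.

B: Can the alkene add the other way round?

A: The direction of addition was set by the drawing and not found by the calculation, and the direction with Cu4 on C1 is not told here.

B: Could the hydride go to the amide or the thiazole ahead of the alkene?

A: Whether the hydride would take another group of the molecule first was not examined.

B: Which spin state applies?

A: The complex was taken as a singlet throughout.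

B: And where does this complex enter the story?

A: This is a single step of the cycle, from a complex treated as formed.

B: Then take me through the shape at each point.

A: The energies and coordinates were produced by OrbMol v2, which is a neural network potential; it was trained to reproduce ωB97M-V/def2-TZVPD, and a small network, taught at that level on copper hydride insertions that leave copper on the inner carbon and on like steps at other metals, but on none that leave copper on the end carbon, corrected both geometries and energies. Cu4-H4 passes from 1.57 Å at the outset to 1.61 Å at the top. At the outset Cu4-C1 is 2.03 Å, at the top 2.02 Å. C1-C3 is 1.38 Å at the outset and 1.45 Å at the top. At the top C1-H4 reads 1.63 Å.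

B: And at the finish?

A: No bond lengths are given for the end, as too few were checked.

B: What about the energies?

A: Gas-phase electronic energy is meant, counted from the first minimum. The step faces a barrier of 11.8 kcal/mol. One initial conformer stands behind the barrier. The end lies 22.8 kcal/mol below the start.

B: That leaves 34.6 kcal/mol for the reverse step.

A: Zero-point energy is not part of the electronic energies, while a hydrogen moves in this step.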